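`c1ccc(O[C@H:9]([CH2:1][CH:2]=[CH2:8])[CH:6]=[CH2:3])cc1>>c1ccc(O/[CH:9]=[CH:6]/[CH2:3][CH2:8][CH:2]=[CH2:1])cc1`

`c1coc([C@@H:9]([CH2:1][CH:2]=[CH2:8])[CH:6]=[CH2:3])c1>>c1coc(/[CH:9]=[CH:6]/[CH2:3][CH2:8][CH:2]=[CH2:1])c1`

Each of the two reactions drawn here, read from left to right, is a Cope rearrangement.

One group separates the two structures: the phenoxy member carries a phenoxy group on C9, bound through its oxygen, and the 2-furyl member carries there a 2-furyl group, a five-membered ring of four carbons and one oxygen, bound through the ring carbon next to that oxygen. C9 also holds one hydrogen, the vinyl carbon C6 and the methylene carbon C1 of an allyl arm. The reacting atoms of each molecule run as a chain of six carbons, C8, C2, C1, C9, C6 and C3, with a double bond between C8 and C2 at one end and another between C6 and C3 at the other. In both reactions C8-C3 forms between the two terminal carbons and C1-C9 breaks. C2-C1 and C9-C6 each rise to a double bond; C8-C2 and C6-C3 each drop to a single bond. The atom bearing the varied group is therefore one end of the bond that breaks. Each product is an open chain: a terminal double bond between C1 and C2, then the methylene carbons C8 and C3, then a trans double bond between C6 and C9, with the member's group on C9.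

Every barrier below is computed at B3LYP-D3(BJ)/def2-SVP in the gas phase; no structure is optimised anew for the other kind of energy: geometries and harmonic frequencies are those of B3LYP-D3(BJ)/def2-SVP; the two barriers have the same kind of zero: the reactant at its lowest located minimum; a gap is called only where it is larger than 1.0 kcal/mol; for the free energies every molecule counts as an ideal gas at 1 atm and 298.15 K.

The barriers in electronic energy are 31.8 kcal/mol for the phenoxy member and 27.9 kcal/mol for the 2-furyl member: the 2-furyl member has the lower barrier, by 3.9 kcal/mol.

In free energy the calculation gives 32.6 kcal/mol for the phenoxy member and 28.6 kcal/mol for the 2-furyl member: the two lie 4.0 kcal/mol apart, and the 2-furyl member has the lower barrier.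

The phenoxy member's barrier moves by +0.8 kcal/mol from electronic energy to free energy, the 2-furyl member's by +0.7 kcal/mol; taken as the 2-furyl member's barrier less the phenoxy member's, the gap is -3.9 kcal/mol in electronic energy and -4.0 kcal/mol in free energy, a move of 0.1 kcal/mol.

Taking the counted pairs of the class together, 249 pairs of 192 reactions, the sizes of the moves have these medians: 0.7 kcal/mol for a barrier, 0.4 kcal/mol for a gap; for eight of ten gaps the move is 0.7 kcal/mol or less; 150 of the pairs have a gap that is called in electronic energy: in free energy the order is kept in 139 of these, turned round in none and too close to call in 11; this pair is one of those counted.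

When a further pair of the class is taken up, the gap in electronic energy carries over to free energy as it is, within 0.7 kcal/mol in eight cases of ten; a single barrier moves further, though by less than twice as much: 0.7 kcal/mol in the median against 0.4 kcal/mol; what is counted is what the change of the kind of energy does to a pair's gap, not the error of the harmonic treatment.

Worked on this pair: a move of 0.1 kcal/mol, within the allowance of 0.7 kcal/mol; and the order stands: the lower barrier is the 2-furyl member's in electronic energy and in free energy.

How often such an estimate holds was counted on some computed cases of the class; for further cases it may hold less often.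

Outside that comparison, on the same geometries, the more reliable ωB97M-V/def2-TZVP gives electronic barriers of 39.0 kcal/mol for the phenoxy member and 35.9 kcal/mol for the 2-furyl member.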